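Let us begin with what the forecaster can see, and what it cannot. It has the two structures in front of it, the bonds that change, and the question being asked. It sees no energy, no length and no bond order from the calculation. So we write on the board what it has: `O=c1o[cH:7][cH:6][cH:8][cH:4]1.Br[CH:2]=[CH2:5]>>O=C1O[C@H:7]2[CH:6]=[CH:8][C@@H:4]1[CH2:5][C@@H:2]2Br`. As drawn, from left to right, this step is a Diels-Alder reaction of a 2-pyrone with an alkene. Partner A is `O=c1[cH:4][cH:8][cH:6][cH:7]o1`, which bears C4, C6, C7 and C8, and partner B is `[CH2:5]=[CH:2]Br`, which bears C2 and C5.

We read the drawing slowly. Partner A is a six-membered ring. C7 is joined to the ring oxygen, and C4 is joined to the carbonyl carbon. In partner B, C2 bears the bromine and C5 is a bare methylene end. Two bonds form, C4-C5 and C7-C2. C5-C2 drops to a single bond, and C8-C6 rises to a double bond in the product as drawn.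

From these structures the forecaster reasoned that the ring would resist losing its conjugation. The forecaster thought partner B only weakly activated, since bromine should pull electron density through the bonds and push some back through its lone pairs. Both partners should then be reluctant, and the barrier should stand noticeably above that of a typical activated pair.

The forecaster expected the two forming bonds to differ. The forecaster mistook C7, next to the ring oxygen, for the better electron donor, and C4, next to the carbonyl carbon, for the poorer one, though in this ring it is the other way round. The forecaster argued that a bond to a substituted carbon such as C2 should trail the bond to a bare methylene such as C5. C4-C5 should then be the shorter and more advanced bond, and C7-C2 should be the longer one, with a moderate gap. Both bonds should still stand well above their final lengths, and the ring should be only partly deformed, so the transition state should be central, midway along the path.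

Now we turn to the calculation, one item at a time. It locates a saddle point with a single imaginary frequency of 528i cm-1.

We start at C4. The optimised structure has C4-C5 measuring 2.23 Å at the transition state, set against C4-C5 measuring 1.56 Å at the product end of the path. The blind forecast of 2.15 Å for C4-C5 at the transition state came out 0.08 Å too short, which counts as a hit.

We cross the ring to C7. Here the saddle point has C7-C2 measuring 2.18 Å, set against C7-C2 measuring 1.54 Å at the product end of the path. The blind forecast of 2.35 Å for C7-C2 at the transition state came out 0.17 Å too long. C7-C2 at the transition state, 2.18 Å, is shorter than C4-C5, 2.23 Å.

Next we look at the motion across the saddle. Of the stretching of the two forming bonds in the imaginary mode, C7-C2 makes up 58%.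

Lengths alone leave open how far the electrons have moved, so we turn to bond orders, and the charges are IAO charges and the bond orders are of Wiberg's kind, in the IAO basis, at B3LYP-D3(BJ)/def2-SVP. The two forming bonds show a C4-C5 bond order of 0.38 at the transition state and a C7-C2 bond order of 0.38. Inside the ring of partner A we find a C8-C6 bond order of 1.48, a C4-C8 bond order of 1.37 and a C6-C7 bond order of 1.35. In partner B the calculation has a C5-C2 bond order of 1.49. C7-C2 and C4-C5 are about equally far along at the transition state. The two forming bonds have made 39% of their change in bond order on average at the transition state. The blind forecast that the transition state would be central does not hold: the transition state is early. The path has a single stage.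

That leaves the energies. Energies are given in electronic energy at ωB97M-V/def2-TZVP//B3LYP-D3(BJ)/def2-SVP in the gas phase and a barrier is counted from the separated molecules, unless something else is named. For the step as a whole the calculation has a reaction energy of -32.1 kcal/mol between the separate, relaxed molecules of the two sides, in electronic energy at ωB97M-V/def2-TZVP//B3LYP-D3(BJ)/def2-SVP in the gas phase.

What does it cost to bring the two molecules into their saddle-point shapes? The electronic distortion energy of partner A at B3LYP-D3(BJ)/def2-SVP in the gas phase, 20.8 kcal/mol, is larger than that of partner B, 12.2 kcal/mol. Once they meet, the calculation has an electronic interaction energy of -16.3 kcal/mol between the two distorted partners at the transition state at B3LYP-D3(BJ)/def2-SVP in the gas phase. The 20.8 kcal/mol of electronic energy to distort partner A, the 12.2 kcal/mol of electronic energy to distort partner B and the electronic interaction energy of -16.3 kcal/mol between them add up to the barrier of 16.7 kcal/mol in electronic energy above the separated molecules at B3LYP-D3(BJ)/def2-SVP in the gas phase.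

The height we set out to estimate is a 20.8 kcal/mol barrier above the separated molecules, in electronic energy at ωB97M-V/def2-TZVP//B3LYP-D3(BJ)/def2-SVP in the gas phase. The blind forecast of 26.0 kcal/mol for the barrier in electronic energy above the separated molecules at ωB97M-V/def2-TZVP//B3LYP-D3(BJ)/def2-SVP in the gas phase came out 5.2 kcal/mol too high.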